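`C[c:4]1[n:2][n:5][n:8](-c2cccc(-c3ccc(F)cc3)c2)[n:6]1`

Start with what sits on the ring. The ring has five atoms, one carbon and four nitrogens. C4 carries a methyl group and stands between N2 and N6. N8 carries the aryl group, a phenyl ring with a fluorophenyl ring at its meta position, and stands between N5 and N6. N2, N5 and N6 carry no group at all.

The step as drawn is `C[c:4]1[n:2][n:5][n:8](-c2cccc(-c3ccc(F)cc3)c2)[n:6]1>>C[C:4]#[N+:6][N-:8]c1cccc(-c2ccc(F)cc2)c1.[N:2]#[N:5]`.

The step drawn here, read from left to right, is a loss of dinitrogen from a 2,5-disubstituted tetrazole to a nitrile imine.

Two ring bonds break, C4-N2 and N8-N5. That frees N2 and N5 as dinitrogen and leaves C4, N6 and N8 as a chain with the methyl group at one end and the aryl group at the other.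

From the structures alone, the forecaster reasoned that the aryl ring on N8 would spread negative charge in the product and lower both the barrier and the energy cost of the step. The forecaster expected the methyl group on C4 to give mild help. It reasoned that the strong triple bond of dinitrogen would be offset by the cost of giving up the ring and by the high energy of a nitrile imine. The forecaster concluded that the products would lie above the reactant.

Barriers are counted from the reactant at its lowest located minimum; unless something else is named they are given in electronic energy, in the gas phase, at ωB97M-V/def2-TZVP//B3LYP-D3(BJ)/def2-SVP.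

How high is the climb? The calculation finds a barrier in electronic energy above the reactant at its lowest located minimum at ωB97M-V/def2-TZVP//B3LYP-D3(BJ)/def2-SVP in the gas phase that comes to 46.6 kcal/mol.

The blind forecast of 41.0 kcal/mol for the barrier in electronic energy above the reactant at its lowest located minimum at ωB97M-V/def2-TZVP//B3LYP-D3(BJ)/def2-SVP in the gas phase came out 5.6 kcal/mol too low.

That figure is only the bare electronic one, and a chemist heating a flask deals in other kinds of energy. Zero-point energy brings us to a barrier in electronic energy with zero-point energy above the reactant at its lowest located minimum at ωB97M-V/def2-TZVP//B3LYP-D3(BJ)/def2-SVP in the gas phase that comes to 43.0 kcal/mol. Enthalpy comes next, with a barrier in enthalpy above the reactant at its lowest located minimum at ωB97M-V/def2-TZVP//B3LYP-D3(BJ)/def2-SVP in the gas phase that comes to 43.6 kcal/mol.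

The free energy of activation is the free-energy difference between the saddle point and the reactant, the quantity that enters the rate of a step.

In free energy the step has a barrier in free energy (harmonic, 1 atm) above the reactant at its lowest located minimum at ωB97M-V/def2-TZVP//B3LYP-D3(BJ)/def2-SVP in the gas phase that comes to 42.4 kcal/mol. Switching the standard state gives a barrier in free energy (harmonic, 1 M) above the reactant at its lowest located minimum at ωB97M-V/def2-TZVP//B3LYP-D3(BJ)/def2-SVP in the gas phase that comes to 42.4 kcal/mol. The low-mode treatment gives a barrier in free energy (low modes after Grimme, 1 atm) above the reactant at its lowest located minimum at ωB97M-V/def2-TZVP//B3LYP-D3(BJ)/def2-SVP in the gas phase that comes to 42.4 kcal/mol. Both changes at once give a barrier in free energy (low modes after Grimme, 1 M) above the reactant at its lowest located minimum at ωB97M-V/def2-TZVP//B3LYP-D3(BJ)/def2-SVP in the gas phase that comes to 42.4 kcal/mol.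

Now keep the geometries and change the method.

With the saddle point and the minima on both sides kept as optimised at B3LYP-D3(BJ)/def2-SVP, the barrier in electronic energy above the reactant at its lowest located minimum in the gas phase comes to 39.1 kcal/mol at B3LYP-D3(BJ)/def2-SVP, 38.4 kcal/mol at B3LYP/6-31G(d), 35.7 kcal/mol at B3LYP-D3(BJ)/def2-TZVP, 44.7 kcal/mol at M06-2X/6-311+G(d,p) and 46.6 kcal/mol at ωB97M-V/def2-TZVP.

Taken one at a time, in electronic energy in the gas phase, the change from B3LYP-D3(BJ)/def2-SVP to B3LYP/6-31G(d)//B3LYP-D3(BJ)/def2-SVP moves the barrier, counted from the reactant at its lowest located minimum, by 0.7 kcal/mol, which counts as about the same. Next, in electronic energy in the gas phase, the change from B3LYP-D3(BJ)/def2-SVP to B3LYP-D3(BJ)/def2-TZVP//B3LYP-D3(BJ)/def2-SVP lowers the barrier, counted from the reactant at its lowest located minimum, by 3.4 kcal/mol. The last comparison is this one: in electronic energy in the gas phase, the change from B3LYP-D3(BJ)/def2-SVP to M06-2X/6-311+G(d,p)//B3LYP-D3(BJ)/def2-SVP raises the barrier, counted from the reactant at its lowest located minimum, by 5.6 kcal/mol.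

That leaves where the step leads.

The path ends with a reaction energy in electronic energy between the minima at the two ends of the path at ωB97M-V/def2-TZVP//B3LYP-D3(BJ)/def2-SVP in the gas phase that comes to 20.2 kcal/mol. The step also shows a reaction energy in electronic energy between the minima at the two ends of the path at B3LYP-D3(BJ)/def2-SVP in the gas phase that comes to 18.4 kcal/mol. The products show a reaction energy in electronic energy between the separate, relaxed molecules of the two sides at ωB97M-V/def2-TZVP//B3LYP-D3(BJ)/def2-SVP in the gas phase that comes to 22.3 kcal/mol.

The blind forecast of 29.0 kcal/mol for the reaction energy in electronic energy between the separate, relaxed molecules of the two sides at ωB97M-V/def2-TZVP//B3LYP-D3(BJ)/def2-SVP in the gas phase came out 6.7 kcal/mol too high.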